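The molecule `CCC(=O)[C:2]1=[CH:1][CH:5]=[CH:8][C@@H:7]1[SiH3:3]` is built on a five-membered carbon ring that holds two double bonds and carries a propanoyl group. The silyl group sits on C7, the one saturated ring carbon, which also bears a hydrogen. C7 has two ring neighbours, C2 and C8. These neighbours are unlike: C2 carries the propanoyl group and is drawn double to C1, whereas C8 carries a hydrogen and is drawn double to C5. C1 and C5 complete the ring and bear a hydrogen each. A silyl group that leaves C7 for a neighbouring ring carbon can go to either C2 or C8, and that choice is the fork discussed here.

Path 1, drawn as `CCC(=O)[C:2]1=[CH:1][CH:5]=[CH:8][C@@H:7]1[SiH3:3]>>CCC(=O)[C:2]1=[CH:7][C@@H:8]([SiH3:3])[CH:5]=[CH:1]1`, takes the silicon to C8: Si3-C8 forms and Si3-C7 breaks. The drawn double bonds move round the ring: C7-C2 rises to a double bond and C5-C1 rises to a double bond, while C8-C5 and C1-C2 each drop to a single bond. In the product `CCC(=O)[C:2]1=[CH:7][C@@H:8]([SiH3:3])[CH:5]=[CH:1]1`, C2 still bears the propanoyl group and stands in a ring double bond, now to C7.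

Path 2, drawn as `CCC(=O)[C:2]1=[CH:1][CH:5]=[CH:8][C@H:7]1[SiH3:3]>>CCC(=O)[C@:2]1([SiH3:3])[CH:1]=[CH:5][CH:8]=[CH:7]1`, takes the silicon to C2: Si3-C2 forms and Si3-C7 breaks. Here C7-C8 rises to a double bond and C1-C5 rises to a double bond, while C2-C1 and C5-C8 each drop to a single bond. In the product `CCC(=O)[C:2]1([SiH3:3])[CH:1]=[CH:5][CH:8]=[CH:7]1`, C2 is a saturated ring carbon that bears both the silyl group and the propanoyl group. The reactants drawn for path 1 and path 2 are mirror images, but either enantiomer can take either path.

The forecaster reasoned that the propanoyl group would obstruct the approach of the silicon to C2. The forecaster thought that the geometry developing at C2 would inherit part of the penalty of a deconjugated product. Path 1 should keep the carbonyl conjugation intact throughout. The silicon should land there on a carbon free of that obstacle. The forecaster expected that path 1 would have the lower barrier.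

What follows is electronic energy at ωB97M-V/def2-TZVP on geometries from B3LYP-D3(BJ)/def2-SVP in the gas phase wherever nothing else is named, with each barrier counted from the reactant at its lowest located minimum. On the barriers, the blind forecast that path 1 would have the lower barrier does not hold: the barrier in electronic energy above the reactant at its lowest located minimum at ωB97M-V/def2-TZVP//B3LYP-D3(BJ)/def2-SVP in the gas phase on path 1, 13.8 kcal/mol, and that on path 2, 14.0 kcal/mol, are about the same.

The two transition states come next, and the description stays with what the calculation resolves. By bond order is meant the Wiberg bond order in the IAO basis, by charge the IAO charge, at B3LYP-D3(BJ)/def2-SVP. The transition state is central in both paths. On the forming bonds, Si3-C8 has covered 53% of the way to its product bond order at the transition state of path 1, and Si3-C2 has covered 54% of the way to its product bond order at the transition state of path 2. Turning to the departing silicon in path 2, Si3-C7 and Si3-C2 are about equally far along at the transition state of path 2. For the bond that both paths break, the two paths are about the same in the share of its change in bond order that Si3-C7 has made and the charge on C7, all at the transition state.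

The atoms that differ between the paths are the receiving carbons, and the charges can be read there. On the silicon and the carbon that receives it, the calculation has a charge of 0.69 e on Si3 at the transition state of path 1 and a charge of -0.23 e on C8. The counterparts in the other path are a charge of 0.71 e on Si3 at the transition state of path 2 and a charge of -0.17 e on C2.

How far apart, then, do the two barriers stand? The barrier in electronic energy above the reactant at its lowest located minimum at ωB97M-V/def2-TZVP//B3LYP-D3(BJ)/def2-SVP in the gas phase of path 2 and that of path 1 lie 0.2 kcal/mol apart, which counts as about the same. Path 1 and path 2 lie too close to name a winner.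

The two products can be compared as well. For these, the reaction energy in electronic energy between the separate, relaxed molecules of the two sides at ωB97M-V/def2-TZVP//B3LYP-D3(BJ)/def2-SVP in the gas phase on path 1, 2.5 kcal/mol, is lower than that on path 2, 4.4 kcal/mol. At the level that supplied the geometries, the barrier in electronic energy above the reactant at its lowest located minimum at B3LYP-D3(BJ)/def2-SVP in the gas phase on path 1, 16.3 kcal/mol, and that on path 2, 16.8 kcal/mol, are about the same.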